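Which groups sit at the reacting atoms of `C=[C:2](C)[NH2:8].C/[N:3]=[CH:5]/C>>C=[C:2](C)[N:3](C)[CH:5](C)[NH2:8]`? The left side holds two neutral molecules. In the enamine `C=[C:2](C)[NH2:8]`, C2 carries the amino group N8 with its two hydrogens, a methyl group, and a methylene end joined to C2 by a double bond. In the imine `C/[N:3]=[CH:5]/C`, a double bond joins C5 to N3; C5 carries a methyl group and one hydrogen, and N3 carries a methyl group. The four reacting atoms are two carbons and two nitrogens. A class means here the same pattern of bonds that form, break or change their order, between the same elements; its members are steps of two public data sets, computed anew.

Which bonds change? The amino group passes from one carbon to another: the C2-N8 bond breaks and the C5-N8 bond forms. The imine nitrogen takes up the place on C2 that the amino group held: the N3-C2 bond forms. The C5-N3 bond drops to a single bond. All four bonds that change join carbon to nitrogen, and all four change in the same step.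

What stays as it was? N8 keeps both its hydrogens, C5 keeps its hydrogen, and no hydrogen passes from one molecule to the other. Each methyl group stays on the atom that carries it, and the double bond to the methylene end stands on both sides of the arrow.

What shape do the reacting atoms take at the saddle point? There C2, N8, C5 and N3 form a ring of four atoms.

What is new in the product `C=[C:2](C)[N:3](C)[CH:5](C)[NH2:8]`? C2 bears N3 in the place of N8. N3 bears C2, C5 and its methyl group, all by single bonds, and C5 bears N3, N8, its methyl group and its hydrogen.

Both barriers are electronic energies in the gas phase, counted from the separated molecules, on geometries from B3LYP-D3(BJ)/def2-SVP. From B3LYP/def2-SVP to B3LYP-D3(BJ)/def2-SVP this step's barrier goes from 62.5 kcal/mol to 55.1 kcal/mol: by -7.4 kcal/mol. Eight of ten of the 106 steps of its class computed alike show a move between -8.1 kcal/mol and -5.1 kcal/mol, with a median of -6.7 kcal/mol: this step lies inside that span. The barrier at B3LYP/def2-SVP with the class's median added came within 1.6 kcal/mol of the barrier at B3LYP-D3(BJ)/def2-SVP in eight of ten or more of these steps: allow for as much on a next step of the class. On this step itself 62.5 kcal/mol with the median added gives 55.8 kcal/mol, 0.7 kcal/mol from the 55.1 kcal/mol at B3LYP-D3(BJ)/def2-SVP: within that allowance; with nothing added the two barriers lie 7.4 kcal/mol apart; this step is itself among the 106 steps counted.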